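`CC(C)[N+:2]([BH-:6](C)C)=[CH2:9]`

H6-C9 has to be made and B6-H6 has to be broken in `CC(C)[N+:2]([BH-:6](C)C)=[CH2:9]>>CC(C)[N:2]([B:6](C)C)[CH3:9]`.

The step drawn here, read from left to right, is a hydride shift from boron to carbon in the Lewis adduct of a borane and an imine. The step starts from the Lewis adduct of the borane and the imine, and the B-N bond stays; the saddle point and the path are computed here for that adduct alone, in the gas phase.

What is the starting molecule? N2 carries an isopropyl group, is joined by a double bond to the methylene carbon C9, and is bonded to B6. N2 bears a formal positive charge. B6 bears a formal negative charge and holds four atoms: N2, H6 and the carbons of two methyl groups.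

What is the product? It is a neutral molecule with no formal charges. N2 carries the isopropyl group, B6 and C9, which is now a methyl carbon holding the former H6. B6 has three bonds, to N2 and to two methyl groups.

What happens at C9? H6 passes from B6 to C9, and C9-N2 drops to a single bond.

The geometries are those optimised in the gas phase, and a solvent model enters by single-point energies on them; barriers are told in electronic energy, at B3LYP-D3(BJ)/def2-SVP; a barrier is counted from the reactant at its lowest located minimum. The barrier of this step is 29.2 kcal/mol in the gas phase, 31.8 kcal/mol in a conductor-like polarizable continuum model of acetonitrile; the shift with the change of medium is +2.6 kcal/mol. Looking at all 108 counted steps of this class, the same change of medium shifts the barrier by +2.7 kcal/mol in the median, and by +1.9 kcal/mol to +3.3 kcal/mol in eight of ten; this step, itself counted, lies within that span. Turning to a further step of this class, to get the barrier in the conductor-like model of acetonitrile, add 2.7 kcal/mol to the one in the gas phase, plus or minus 0.8 kcal/mol, the span's greatest distance from the median; the margin is as wide as the shift scatters in the class and says nothing of a model's accuracy. With this step's own numbers the rule reads 29.2 kcal/mol plus 2.7 kcal/mol, or 31.9 kcal/mol; the calculation in the conductor-like model of acetonitrile gives 31.8 kcal/mol, a distance of 0.1 kcal/mol, inside the margin; had nothing been added, 2.6 kcal/mol would lie between the two.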